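Which carbon of the triple bond in `C[C:5]#[C:4]c1ccco1` ends up bonded to the oxygen of `[N-:1]=[N+:6]=[O:2]`?

The three-atom chain runs from the terminal nitrogen N1 through the central nitrogen N6 to the oxygen O2. As drawn, N1 carries the formal negative charge and N6 the formal positive charge. The other molecule has a triple bond between C5, which bears the methyl group, and C4, which bears the furan ring. The two ends of the chain add across that triple bond, and a new five-membered ring closes around O2, N6, N1, C4 and C5. Two bonds form in each case. The methyl group and the furan ring take no part in them. What the drawings leave open is the orientation: which end of the chain goes to which carbon?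

There are two answers to draw. Path 1 is `[N-:1]=[N+:6]=[O:2].C[C:5]#[C:4]c1ccco1>>C[c:5]1[o:2][n:6][n:1][c:4]1-c1ccco1`: O2-C5 forms and N1-C4 forms, leaving `C[c:5]1[o:2][n:6][n:1][c:4]1-c1ccco1`, with the oxygen beside the methyl-bearing carbon and the furan ring on the carbon next to N1. Path 2 is `[N-:1]=[N+:6]=[O:2].C[C:5]#[C:4]c1ccco1>>C[c:5]1[n:1][n:6][o:2][c:4]1-c1ccco1`: O2-C4 forms and N1-C5 forms, leaving `C[c:5]1[n:1][n:6][o:2][c:4]1-c1ccco1`, with the oxygen beside the furan-bearing carbon and the methyl group on the carbon next to N1. The ring atoms are the same five; their neighbours differ.

How far have the new bonds come at each transition state, how high is each barrier, and how is charge spread over the reacting atoms?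

The charges are IAO charges and the bond orders are of Wiberg's kind, in the IAO basis, at B3LYP-D3(BJ)/def2-SVP. The five reacting atoms stand in a ring, and the calculation has lengths of 2.16 Å for O2-C5 and 2.06 Å for N1-C4 at the transition state of path 1. The second orientation also closes a ring of five atoms, with lengths of 2.26 Å for O2-C4 and 1.97 Å for N1-C5 at the transition state of path 2. The transition state is early in both paths.

How high does each path go? For the energies, unless the sentence names something else, read every energy as electronic energy at ωB97M-V/def2-TZVP on geometries from B3LYP-D3(BJ)/def2-SVP in the gas phase and every barrier as measured from the separated molecules. In the calculation, going from path 2 to path 1 lowers the barrier in electronic energy above the separated molecules at ωB97M-V/def2-TZVP//B3LYP-D3(BJ)/def2-SVP in the gas phase by 2.3 kcal/mol, from 30.5 kcal/mol to 28.2 kcal/mol. On the fork set out above, path 1 is favoured over path 2, of the paths computed.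

What do the finished rings show? The reaction energy in electronic energy between the separate, relaxed molecules of the two sides at ωB97M-V/def2-TZVP//B3LYP-D3(BJ)/def2-SVP in the gas phase on path 2, -45.0 kcal/mol, is higher than that on path 1, -46.6 kcal/mol.

What sets the two transition states apart at the reacting atoms? Start with the oxygen, the atom that meets a different carbon on each path. The charge on O2 at the transition state of path 2, -0.29 e, and that at the transition state of path 1, -0.29 e, are about the same.

And the remaining atoms? Keep the pairings in view: O2 meets C5 and N1 meets C4 on path 1, whereas O2 meets C4 and N1 meets C5 on path 2. Turning to N1 and the two carbons of the triple bond, the calculation places -0.15 e on N1 at the transition state of path 1, 0.04 e on C5 and -0.07 e on C4. On the second orientation those atoms carry -0.17 e on N1 at the transition state of path 2, -0.03 e on C4 and 0.00 e on C5.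

A second pair of barriers remains: the barrier in electronic energy above the separated molecules at B3LYP-D3(BJ)/def2-SVP in the gas phase on path 2, 24.7 kcal/mol, is higher than that on path 1, 23.1 kcal/mol.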